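I start with the drawing. `CC(=O)Oc1cc[c:5]([N:6]=[N+:8]=[N-:2])[n:9]c1>>CC(=O)Oc1cc[c:5]2[n:6][n:8][n:2][n:9]2c1` An azide chain sits on C5: N6 is bonded to C5, N8 carries the formal plus charge, and N2 at the end carries the formal minus charge. Right next to C5 in the six-membered ring stands the ring nitrogen N9. An ester group sits elsewhere on that ring, bonded through its oxygen, and it is attached to neither C5 nor N9.

So the end of the chain and the ring nitrogen are the atoms to watch. N9-N2 forms. The product as drawn has a new five-membered ring made of C5, N6, N8, N2 and N9, fused to the six-membered ring. The charges of the chain are gone from the drawing.

As drawn, from left to right, this step is an azide-tetrazole ring closure.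

The saddle point and the minima on both sides were optimised at B3LYP-D3(BJ)/def2-SVP. Every other level here is a single point on those geometries. I have two questions. What does each of the other levels do to the barrier? How high is the barrier at each level?

I need a convention before any energy: barriers are counted from the reactant at its lowest located minimum; unless something else is named they are given in electronic energy, in the gas phase, at B3LYP-D3(BJ)/def2-SVP.

I begin with the shifts, and with the level that keeps the basis set of the geometry's level. Going from B3LYP-D3(BJ)/def2-SVP to PBE0-D3(BJ)/def2-SVP//B3LYP-D3(BJ)/def2-SVP, in electronic energy in the gas phase, moves the barrier, counted from the reactant at its lowest located minimum, by 0.2 kcal/mol, which counts as about the same. I stay with that basis set for the next one. Going from B3LYP-D3(BJ)/def2-SVP to ωB97X-D/def2-SVP//B3LYP-D3(BJ)/def2-SVP, in electronic energy in the gas phase, raises the barrier, counted from the reactant at its lowest located minimum, by 1.6 kcal/mol. Now I change the basis set as well. Going from B3LYP-D3(BJ)/def2-SVP to M06-2X/6-311+G(d,p)//B3LYP-D3(BJ)/def2-SVP, in electronic energy in the gas phase, raises the barrier, counted from the reactant at its lowest located minimum, by 2.8 kcal/mol.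

Now the barriers themselves, in the same order. I anchor the series with a barrier in electronic energy above the reactant at its lowest located minimum at B3LYP-D3(BJ)/def2-SVP in the gas phase that comes to 20.6 kcal/mol. Next I write down a barrier in electronic energy above the reactant at its lowest located minimum at PBE0-D3(BJ)/def2-SVP//B3LYP-D3(BJ)/def2-SVP in the gas phase that comes to 20.8 kcal/mol. Then comes a barrier in electronic energy above the reactant at its lowest located minimum at ωB97X-D/def2-SVP//B3LYP-D3(BJ)/def2-SVP in the gas phase that comes to 22.2 kcal/mol. The series ends with a barrier in electronic energy above the reactant at its lowest located minimum at M06-2X/6-311+G(d,p)//B3LYP-D3(BJ)/def2-SVP in the gas phase that comes to 23.4 kcal/mol.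

One more question remains. Where does the product stand against the reactant at each level?

I take the levels in the same order again. The step has a reaction energy in electronic energy between the separate, relaxed molecules of the two sides at B3LYP-D3(BJ)/def2-SVP in the gas phase that comes to 1.3 kcal/mol. Next I note a reaction energy in electronic energy between the separate, relaxed molecules of the two sides at PBE0-D3(BJ)/def2-SVP//B3LYP-D3(BJ)/def2-SVP in the gas phase that comes to -3.1 kcal/mol. After that comes a reaction energy in electronic energy between the separate, relaxed molecules of the two sides at ωB97X-D/def2-SVP//B3LYP-D3(BJ)/def2-SVP in the gas phase that comes to -2.7 kcal/mol. I finish with a reaction energy in electronic energy between the separate, relaxed molecules of the two sides at M06-2X/6-311+G(d,p)//B3LYP-D3(BJ)/def2-SVP in the gas phase that comes to -1.7 kcal/mol.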